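`COC(OC)/[C:8](C)=[S+:7]/[O-:3].C[C:6]#[C:9]Br>>COC(OC)[C@:8]1(C)[S:7][O:3][C:9](Br)=[C:6]1C`

`C/[C:8](c1c(F)c(F)c(F)c(F)c1F)=[S+:7]\[O-:3].C[C:6]#[C:9]Br>>C[C@@:8]1(c2c(F)c(F)c(F)c(F)c2F)[S:7][O:3][C:9](Br)=[C:6]1C`

The two reactions shown share their class: either one, taken from left to right as drawn, is a 1,3-dipolar cycloaddition of a sulfine (a thiocarbonyl oxide) to an alkyne.

Both the dimethoxymethyl member and the pentafluorophenyl member take the same alkyne on the left-hand side, with a methyl group on C6 and a bromine atom on C9. Its partner in each is a sulfine: C8 is doubly bonded to S7, and S7 carries O3, with a formal positive charge on S7 and a formal negative charge on O3. C8 also bears a methyl group. On the right-hand side of each member stands one neutral molecule with a five-membered ring made up of C8, S7, O3, C9 and C6. Two new bonds close that ring: C8-C6 forms between the sulfine carbon and the alkyne carbon bearing the methyl group, and O3-C9 forms between the sulfine oxygen and the alkyne carbon bearing bromine. C8-S7 drops to a single bond, and C6-C9 drops to a double bond. No atom of the left-hand side is cut off from the product, and the formal charges on S7 and O3 are gone. C8 has three neighbours on the left-hand side and four on the right-hand side, where it is a stereocentre. The one group that is changed is the substituent on C8: a carbon bearing two methoxy groups in the dimethoxymethyl member, a benzene ring bearing five fluorine atoms in the pentafluorophenyl member. On both sides it sits directly on C8, an atom whose bonds change.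

A reaction energy is, for both members, the difference between the separate, relaxed molecules of the two sides, left-hand side subtracted from right-hand side; what is compared throughout is the electronic reaction energy in the gas phase; reactants and products keep the structures optimised at B3LYP-D3(BJ)/def2-SVP, at whichever level their energy is computed; two reaction energies within 1.0 kcal/mol of each other are too close to call; otherwise the more negative one is named as the lower.

At B3LYP-D3(BJ)/def2-SVP, -63.7 kcal/mol is computed as the reaction energy of the dimethoxymethyl member, -58.0 kcal/mol as that of the pentafluorophenyl member: the dimethoxymethyl member is lower in reaction energy by 5.7 kcal/mol.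

At B3LYP-D3(BJ)/def2-TZVP the reaction energy of the dimethoxymethyl member is -45.7 kcal/mol and that of the pentafluorophenyl member -40.7 kcal/mol: a difference of 5.0 kcal/mol, and the dimethoxymethyl member lies lower.

Run the pentafluorophenyl member's reaction forwards and the dimethoxymethyl member's backwards, on paper: the energy of that exchange is the pentafluorophenyl member's reaction energy less the dimethoxymethyl member's.

The shifts from B3LYP-D3(BJ)/def2-SVP to B3LYP-D3(BJ)/def2-TZVP are +18.0 kcal/mol (the dimethoxymethyl member) and +17.3 kcal/mol (the pentafluorophenyl member); the difference was +5.7 kcal/mol and becomes +5.0 kcal/mol: a change of 0.7 kcal/mol.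

In this class, where 566 pairs of 461 reactions are counted, a pair's difference changes by a median of 0.6 kcal/mol, against 18.9 kcal/mol for a reaction energy alone, both as sizes; in eight pairs out of ten the change is 1.3 kcal/mol or less; 435 pairs can be ranked at B3LYP-D3(BJ)/def2-SVP, and at B3LYP-D3(BJ)/def2-TZVP the ranking is unchanged in 389, reversed in none and lost, as too close, in 46; this pair was itself counted.

If the pair is a new one of this class, take the difference as it stands at B3LYP-D3(BJ)/def2-SVP and use that value at B3LYP-D3(BJ)/def2-TZVP: eight pairs out of ten stay within 1.3 kcal/mol; the ranking is kept in 389 of 435 ranked pairs; single reaction energies are shifted at least twice as much, 18.9 kcal/mol against 0.6 kcal/mol in the median; the accuracy of either level is not what these counts test.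

This pair: a change of 0.7 kcal/mol in the difference, within the 1.3 kcal/mol that covers eight pairs in ten; and the dimethoxymethyl member keeps the lower reaction energy from B3LYP-D3(BJ)/def2-SVP to B3LYP-D3(BJ)/def2-TZVP.

How often such an estimate holds was counted on some computed cases of the class; for further cases it may hold less often.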